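`COC/[CH:5]=[S+:2]/[O-:9].FC(F)(F)[C:1]#[C:3]C(F)(F)F>>COC[C@H:5]1[S:2][O:9][C:3](C(F)(F)F)=[C:1]1C(F)(F)F`

`C/[CH:5]=[S+:2]/[O-:9].FC(F)(F)[C:1]#[C:3]C(F)(F)F>>C[C@@H:5]1[S:2][O:9][C:3](C(F)(F)F)=[C:1]1C(F)(F)F`

One class holds both reactions shown: taken from left to right as drawn, either one is a 1,3-dipolar cycloaddition of a sulfine (a thiocarbonyl oxide) to an alkyne.

One group is swapped between these two drawings: C5 carries a methoxymethyl group in the methoxymethyl member and a methyl group in the methyl member. On the left-hand side of each reaction stand two separate molecules. One is the sulfine: C5 bears one hydrogen and is double-bonded to S2, and S2 carries O9, with a formal plus charge on S2 and a formal minus charge on O9. The other is the alkyne, with C1 triple-bonded to C3 and a trifluoromethyl group on each of these two carbons. On the right-hand side stands one molecule with no formal charges, a five-membered ring running C5, S2, O9, C3, C1 and back to C5. Two bonds are new on the right: C5-C1 and O9-C3 form. C5-S2 drops to a single bond, and C1-C3 drops to a double bond. No drawn bond is lost outright. The changed group sits directly on C5, an atom whose bonds change, on both sides of each reaction: on the left on the sulfine carbon, on the right on the ring carbon bonded to S2 and C1. The methoxymethyl group joins C5 through its methylene carbon, and its oxygen lies one atom further off.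

The reaction energies compared come from the single level B3LYP-D3(BJ)/def2-SVP, for the gas phase; the four numbers rest on the structures optimised at B3LYP-D3(BJ)/def2-SVP, on which the harmonic frequencies are computed at the same level; right-hand side less left-hand side, taken between the separate, relaxed molecules of the two sides: that is either member's reaction energy; a difference of 1.0 kcal/mol or less is too close to call; above that, the lower reaction energy is the more negative or less positive one; the conditions behind a free energy are an ideal gas at 1 atm for each molecule, and 298.15 K; a product that is one molecule has less free motion than the two reactants had, and only the free energy counts that loss of entropy.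

In electronic energy the reaction energy of the methoxymethyl member is -74.0 kcal/mol and that of the methyl member -71.8 kcal/mol: the methoxymethyl member is lower in reaction energy by 2.2 kcal/mol.

In free energy the methoxymethyl member shows a reaction energy of -56.0 kcal/mol, the methyl member one of -54.0 kcal/mol; the methoxymethyl member's reaction energy is the lower of the two, by 2.0 kcal/mol.

The methyl member's reaction energy less the methoxymethyl member's equals the energy of an exchange on paper, in which the methyl member's reaction runs forwards and the methoxymethyl member's backwards.

On going from electronic energy to free energy the reaction energy of the methoxymethyl member shifts by +18.0 kcal/mol, the one of the methyl member by +17.8 kcal/mol; with its sign, the difference is +2.2 kcal/mol before and +2.0 kcal/mol after the change, 0.2 kcal/mol apart.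

For 566 pairs from 461 reactions of the class, the median sizes are 17.2 kcal/mol for the shift of a reaction energy and 0.6 kcal/mol for the change of a difference; in eight pairs out of ten the change stays at 1.0 kcal/mol or less; 435 pairs can be ranked in electronic energy, and in free energy the ranking is unchanged in 403, reversed in none and lost, as too close, in 32; this pair is part of that count.

Given a further pair from this class, no correction is applied: the difference in electronic energy is taken over in free energy, and eight times out of ten that misses by 1.0 kcal/mol or less; the lower member stays the lower in 403 of 435 pairs that can be ranked; single reaction energies are shifted at least twice as much, 17.2 kcal/mol against 0.6 kcal/mol in the median; what is measured is the change of the kind of energy, not the error of the harmonic treatment.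

For this pair the rule is off by 0.2 kcal/mol, a miss within the 1.0 kcal/mol that covers eight pairs in ten; the ranking is the same both times: the methoxymethyl member lies lower in electronic energy and in free energy.

How often such an estimate holds was counted on some computed cases of the class; for further cases it may hold less often.

The def2-SVP basis is too small for the bonds of oxidised sulfur. On the same geometries the more reliable ωB97M-V/def2-TZVP gives electronic reaction energies of -61.2 kcal/mol for the methoxymethyl member and -59.5 kcal/mol for the methyl member.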